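The forecaster had only the drawn structures, the list of bonds that change, and the question asked. It had no geometry, no energy and no orbital from any calculation. What the drawing shows is this: partner A is `[CH2:4]=[N+:5](C)[N-:9]C(C)=O`, which bears C4, N5 and N9, and partner B is `[CH2:7]=[CH2:8]`, which bears C7 and C8. In partner A the methylene carbon C4 is doubly bonded to the positively charged N5, which carries a methyl group. N5 is bonded to the negatively charged N9, and N9 carries an acetyl group. Partner B is a plain two-carbon alkene without any substituent. The whole step reads `CC(=O)[N-:9][N+:5](C)=[CH2:4].[CH2:7]=[CH2:8]>>CC(=O)[N:9]1[N:5](C)[CH2:4][CH2:7][CH2:8]1`. C4-C7 forms and N9-C8 forms, so a ring of five atoms closes, made of C4, N5, N9, C8 and C7.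

From this the forecaster reasoned toward a barrier. It thought that a dipole of this kind should react readily with an unactivated alkene. It also reasoned that the acetyl group on N9 would spread the nitrogen lone pair into the carbonyl group, and that this would cost the dipole some of its reactivity. The alkene, in the forecaster's view, would give no electronic help. The methyl group on N5 was expected to change next to nothing.

On the look of the transition state the forecaster argued from the energy balance. It reasoned that two new single bonds would be bought with two pi bonds and a charge-separated dipole, so that the step should release a great deal of energy. The transition state should therefore come early, with both new bonds expected to be still long. The forecaster thought that the acetyl group would make N9 the less eager end, and that the alkene's filled pi orbital would mainly attack C4. It therefore expected the carbon-carbon contact to be the shorter of the two and the nitrogen-carbon contact the longer.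

Now to what the calculation gives. On the shape of the path, the path runs in one stage. The saddle point found by the calculation shows C4-C7 at 2.26 Å and N9-C8 at 2.30 Å at the transition state, and it carries a single imaginary frequency of 327i cm-1. For reference, the finished ring has C4-C7 at 1.54 Å at the product end of the path and N9-C8 at 1.47 Å. A word on definitions: bond orders are Wiberg bond orders in the IAO basis and charges are IAO charges, at B3LYP-D3(BJ)/def2-SVP. By that yardstick, on average the two forming bonds stand at 30% of their change in bond order at the transition state. The calculation also finds a net charge of 0.01 e on partner A at the transition state.

The energies need a convention as well: unless something else is named, an energy here is an electronic energy at ωB97M-V/def2-TZVP on geometries from B3LYP-D3(BJ)/def2-SVP in the gas phase, and a barrier is counted from the separated molecules. The calculation gives a barrier of 11.0 kcal/mol in electronic energy above the separated molecules at ωB97M-V/def2-TZVP//B3LYP-D3(BJ)/def2-SVP in the gas phase. For the whole step it gives a reaction energy of -50.4 kcal/mol in electronic energy between the separate, relaxed molecules of the two sides at ωB97M-V/def2-TZVP//B3LYP-D3(BJ)/def2-SVP in the gas phase. Splitting the climb into its parts, the electronic distortion energy of partner B at B3LYP-D3(BJ)/def2-SVP in the gas phase, 4.5 kcal/mol, is smaller than that of partner A, 13.6 kcal/mol. Against these costs the calculation sets an electronic interaction energy of -12.3 kcal/mol between the two distorted partners at the transition state at B3LYP-D3(BJ)/def2-SVP in the gas phase.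

That leaves the guesses, one at a time. On the height of the climb, the blind forecast of 14.0 kcal/mol for the barrier in electronic energy above the separated molecules at ωB97M-V/def2-TZVP//B3LYP-D3(BJ)/def2-SVP in the gas phase came out 3.0 kcal/mol too high. On where the saddle point sits along the way, the blind forecast that the transition state would be early holds: the transition state is early. On the carbon-carbon contact, the blind forecast of 2.20 Å for C4-C7 at the transition state came out 0.06 Å too short, which counts as a hit. On the nitrogen-carbon contact, the forecast of 2.42 Å for N9-C8 came out 0.12 Å too long, which counts as a hit.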